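A: Start with the drawn reactant, `C/[CH:2]=[CH:6]/[CH2:5][O:9]/[CH:3]=[CH:8]/OC(F)(F)F`. O9 links an allyl part, C5, C6 and C2, to a vinyl part, C3 and C8. C2 carries a methyl group and C8 carries a trifluoromethoxy group.

B: And the product is `C[C@@H:2]([CH:6]=[CH2:5])[C@H:8](OC(F)(F)F)[CH:3]=[O:9]`. Which bonds have to change?

A: C8-C2 forms and O9-C5 breaks. C3-O9 rises to a double bond and so does C5-C6. C8-C3 drops to a single bond, and C6-C2 drops to a single bond. The reacting atoms form a ring of six atoms at the transition state, and its shape is a boat.

B: What would one expect from the structures alone?

A: The forecaster reasoned that six atoms would rearrange through a single cyclic saddle point. It expected no resting place on the way, so the path should run in one stage. The forecaster thought that the allylic carbon-oxygen bond is weak and would stretch ahead of the carbon-carbon bond being made. The forecaster argued that making a carbonyl group should release energy, and it guessed a central transition state. For the height, the forecaster assumed a typical value for this kind of rearrangement and expected the boat to add a penalty.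

B: Then follow the path. Conventions, please.

A: For the energies, the level is B3LYP-D3(BJ)/def2-SVP in the gas phase and the energies are given in electronic energy, unless something else is named; a barrier is counted from the minimum at the reactant end of the path. For the bonds, bond orders are Wiberg bond orders in the IAO basis.

B: Where do the two ends of the chain stand at the start of the stretch?

A: Look at the gap from C8 to C2 and at the link from O9 to C5: at 1% of the stretch of the path in which the bonds change the electronic energy at B3LYP-D3(BJ)/def2-SVP in the gas phase is 16.3 kcal/mol above the minimum at the reactant end of the path, with C8-C2 at 2.76 Å (bond order 0.02), O9-C5 at 1.51 Å (0.85).

B: How high is the top?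

A: The calculation finds a barrier of 28.3 kcal/mol in electronic energy above the minimum at the reactant end of the path at B3LYP-D3(BJ)/def2-SVP in the gas phase. On the same geometry the second level yields a barrier of 36.0 kcal/mol in electronic energy above the minimum at the reactant end of the path at ωB97M-V/def2-TZVP//B3LYP-D3(BJ)/def2-SVP in the gas phase.

B: And the forecast figure?

A: On the height, the blind forecast of 31.0 kcal/mol for the barrier in electronic energy above the minimum at the reactant end of the path at B3LYP-D3(BJ)/def2-SVP in the gas phase was 2.7 kcal/mol too high.

B: Where on the stretch does the top lie?

A: In the calculation the transition state lies at 41% of the stretch of the path in which the bonds change. The blind forecast that the transition state would be central holds: judged by how far the bond changes have come, the transition state is central.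

B: Which of the two bonds has come further there?

A: O9-C5 is further along than C8-C2 at the transition state. Each bond has its own midpoint: O9-C5 reaches half of its change at 31% of the stretch of the path in which the bonds change, and C8-C2 reaches half of its change at 60% of that stretch.

B: So what of the sequence?

A: As to the sequence, the blind forecast that O9-C5 would change before C8-C2 along the path holds: along the path C8-C2 lags behind O9-C5.

B: Any pause between them?

A: The forecast that the path would run in one stage holds: the path runs in one stage.

B: Finish at the product end. What do the same two contacts look like there?

A: With the aldehyde and the vinyl group in view, at 98% of the stretch of the path in which the bonds change the electronic energy at B3LYP-D3(BJ)/def2-SVP in the gas phase is 4.9 kcal/mol above the minimum at the reactant end of the path, with C8-C2 at 1.71 Å (bond order 0.87), O9-C5 at 2.56 Å (0.02).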